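Student: How high is the barrier of this step, and how close can a forecast from the structures alone come: `C[BH-:5](C)/[O+:2]=[CH:4]/Cc1cccc(F)c1>>C[B:5](C)[O:2][CH2:4]Cc1cccc(F)c1`?

Tutor: The forecaster thought that boron had already bonded to the carbonyl oxygen and that C4 would be strongly electrophilic. Let us check the drawing before following that thought any further. On the left, B5 carries two methyl groups and H5, and it has a formal negative charge. O2 is bonded to B5, has a formal positive charge and is double-bonded to C4. C4 carries one hydrogen of its own and a methylene group that leads to the fluorinated ring. On the right, the former H5 stands on C4, B5 has no formal charge, and O2 has single bonds to B5 and C4. Reading across the arrow, H5-C4 forms, B5-H5 breaks and C4-O2 drops to a single bond.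

As drawn, from left to right, this step is a hydride shift from boron to carbon in the Lewis adduct of a borane and a carbonyl compound.

Now back to the forecast. The forecaster reasoned that a hydride on an anionic boron would meet a cationic carbon with a large driving force. It argued that the geometry would keep H5 close to C4. The forecaster judged that the two methyl groups would make boron a somewhat better hydride donor than a bare borane. The forecaster assumed that the substituent on C4 would do little for that carbon, since it would donate only weakly through the methylene. It assumed that the fluorine on the ring would be a remote spectator. The forecaster expected bent angles at the migrating hydrogen to keep the barrier from being trivial. The forecaster concluded that the large exothermicity should make the transition state early. It expected B5-H5 to be stretched somewhat from its normal length and H5-C4 to be still long. The forecaster guessed a value for the barrier and for each of those two lengths.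

Now let us take the calculation one question at a time, beginning with the energies. For these, barriers are counted from the reactant at its lowest located minimum; unless something else is named they are given in electronic energy, in the gas phase, at ωB97M-V/def2-TZVP//B3LYP-D3(BJ)/def2-SVP. The step as a whole comes with a reaction energy in electronic energy between the separate, relaxed molecules of the two sides at ωB97M-V/def2-TZVP//B3LYP-D3(BJ)/def2-SVP in the gas phase that comes to -49.0 kcal/mol. As for its shape, the path runs in one stage. The climb comes out as a barrier in electronic energy above the reactant at its lowest located minimum at ωB97M-V/def2-TZVP//B3LYP-D3(BJ)/def2-SVP in the gas phase that comes to 10.0 kcal/mol. The blind forecast of 8.0 kcal/mol for the barrier in electronic energy above the reactant at its lowest located minimum at ωB97M-V/def2-TZVP//B3LYP-D3(BJ)/def2-SVP in the gas phase came out 2.0 kcal/mol too low, which counts as a hit.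

Next comes the geometry. The story of the breaking bond opens with B5-H5 measuring 1.23 Å at the reactant end of the path, and next comes B5-H5 measuring 1.25 Å at the transition state. The forecast of 1.40 Å for B5-H5 came out 0.15 Å too long. The forming bond ends with H5-C4 measuring 1.10 Å at the product end of the path, and on the way there stands H5-C4 measuring 1.92 Å at the transition state. The forecast of 1.45 Å for H5-C4 came out 0.47 Å too short.

That leaves the look of the transition state, and for this we need a measure of the bonds. Here, by bond order is meant the Wiberg bond order in the IAO basis, by charge the IAO charge, at B3LYP-D3(BJ)/def2-SVP. The optimised structure carries a bond order of 0.10 for H5-C4 at the transition state and a bond order of 0.80 for B5-H5. Around O2 it has a bond order of 1.54 for C4-O2 and a bond order of 0.38 for B5-O2. H5-C4 has covered 10% of the way to its product bond order, and B5-H5 has covered 15% of the way to its product bond order. On average the two forming and breaking bonds stand at 13% of their change in bond order, with a synchronicity of 0.80 at the transition state. The blind forecast that the transition state would be early holds: this is an early transition state.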